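Study notes on one pair, the trifluoroacetyl member drawn as `O=C(C(F)(F)F)[C:10]1=[C:9](c2ccccc2)[O:8][C:5](=[O:1])[C:2]1=[O:7]>>[O+:1]#[C-:5].O=C(C(F)(F)F)[C:10]([C:9](c1ccccc1)=[O:8])=[C:2]=[O:7]` and the cyclobutyl member drawn as `c1ccc([C:9]2=[C:10](C3CCC3)[C:2](=[O:7])[C:5](=[O:1])[O:8]2)cc1>>[O+:1]#[C-:5].c1ccc([C:9](=[O:8])[C:10](C2CCC2)=[C:2]=[O:7])cc1`. As drawn, from left to right, either reaction is a loss of carbon monoxide from a furan-2,3-dione to an alpha-oxoketene.

Same in both: the reactant has a five-membered ring with one oxygen in it. Going round the ring: C2, C5, O8, C9, C10. C2 carries the carbonyl oxygen O7, and C5 carries the carbonyl oxygen O1 and is bonded to the ring oxygen O8. C9 and C10 share the ring's double bond, and C9 bears a phenyl group.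

Two bonds break in both reactions: O8-C5 and C5-C2. No new bond joins atoms that were separate. C5 comes out of the ring and leaves with O1 as carbon monoxide. C10-C9 drops to a single bond. C2-C10 rises to a double bond, and so does O8-C9; C5-O1 rises to a triple bond.

The one change is the group on C10. The trifluoroacetyl member has a carbonyl carbon joined to C10 and bearing a trifluoromethyl group. The cyclobutyl member has a four-carbon ring joined to C10 through one of its carbons. Either group sits on the atom shared by C2-C10 and C10-C9, one bond away from C2, an end of the breaking C5-C2 bond.

Besides carbon monoxide, each reaction gives an open-chain alpha-oxoketene: C2 holds O7 and is doubly bonded to C10, C9 is a ketone carbon with O8 and the phenyl group, and C10 keeps the varied group.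

The barriers are told in electronic energy, in the gas phase; the two barriers have one kind of zero: the reactant at its lowest located minimum; one set of geometries, from B3LYP-D3(BJ)/def2-SVP, serves both levels; two barriers that lie 1.0 kcal/mol or less apart count as too close to call.

The trifluoroacetyl member's barrier stands at 30.4 kcal/mol and the cyclobutyl member's at 34.2 kcal/mol at B3LYP-D3(BJ)/def2-SVP: the trifluoroacetyl member has the lower one, by 3.8 kcal/mol.

At ωB97M-V/def2-TZVP the barrier is 26.8 kcal/mol for the trifluoroacetyl member and 32.2 kcal/mol for the cyclobutyl member, a gap of 5.4 kcal/mol with the trifluoroacetyl member as the lower.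

The barriers move by -3.6 kcal/mol for the trifluoroacetyl member and by -2.0 kcal/mol for the cyclobutyl member between B3LYP-D3(BJ)/def2-SVP and ωB97M-V/def2-TZVP; the cyclobutyl member's barrier less the trifluoroacetyl member's makes a gap of +3.8 kcal/mol before the change and of +5.4 kcal/mol after, a move of 1.6 kcal/mol.

For the 345 pairs counted in this class, which 238 reactions make up, a single barrier moves by a median of 0.7 kcal/mol, the gap of a pair by a median of 0.5 kcal/mol, signs left aside; eight of ten gaps keep within 1.9 kcal/mol; 196 of the pairs have a gap that is called at B3LYP-D3(BJ)/def2-SVP: at ωB97M-V/def2-TZVP the order is kept in 171 of these, turned round in 2 and too close to call in 23; this pair is one of those counted.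

Should a further pair of this class come up, the gap at ωB97M-V/def2-TZVP is usually found within 1.9 kcal/mol of the gap at B3LYP-D3(BJ)/def2-SVP; a barrier by itself moves by 0.7 kcal/mol in the median, more than a gap (0.5 kcal/mol) but less than twice as far; these numbers leave aside how near either level comes to the truth.

This pair's own move of the gap, 1.6 kcal/mol, lies within the 1.9 kcal/mol of eight in ten; and the order stands: the lower barrier is the trifluoroacetyl member's at B3LYP-D3(BJ)/def2-SVP and at ωB97M-V/def2-TZVP.

How often such an estimate holds was counted on some computed cases of the class; for further cases it may hold less often.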